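Start with what the forecaster could see, and what not. It had the two drawn molecules, the product, the bonds that change, and the question. It had no number from any calculation. You are in the same position for a moment, so look at the drawing with me: `[H]/N=C/[C:1]1([CH3:5])O[CH2:2]1.[NH:8]=[CH2:6]>>[H]/N=C/[C:1](O[CH2:2][CH2:6][NH2:8])=[CH2:5]`.

Who is who? Partner A is `[H]/N=C/[C:1]1([CH3:5])[CH2:2]O1`, which bears C1, C2, C5 and H5, and partner B is `[CH2:6]=[NH:8]`, which bears C6 and N8. In partner A a three-membered ring holds an oxygen atom, C1 and C2. C1 also carries a methyl group, whose carbon is C5 and one of whose hydrogens is H5, and it carries an imine side chain that stays as it is. In the product `[H]/N=C/[C:1](=[CH2:5])O[CH2:2][CH2:6][NH2:8]` the small ring is gone. C2-C6 forms and N8-H5 forms. C2-C1 breaks and C5-H5 breaks. C1-C5 rises to a double bond, and C6-N8 drops to a single bond. Follow the atoms round, H5, C5, C1, C2, C6, N8, and you are back at H5.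

How did the forecaster get from there to its guesses? The forecaster pictured a single group transfer through that loop of atoms. It reasoned that the opening of the small ring, the two new bonds and a new double bond next to the imine side chain would give a strong push toward the product. The forecaster argued that against this a carbon-carbon single bond would be costly to break in such an array, and that the methyl hydrogen would get no help. It expected the barrier to lie above that of an ordinary reaction of this type and below that of a plain thermal rupture of a carbon-carbon bond. The forecaster thought that these two influences should leave the saddle point balanced, and it expected H5 to sit about midway between C5 and N8.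

Now to the calculation, geometry before energy. Where is H5 at the saddle point? On the carbon side, the optimised structures have a C5-H5 distance of 1.10 Å at the reactant end of the path, and then a C5-H5 distance of 1.55 Å at the transition state. On that length, the forecast of 1.32 Å for C5-H5 came out 0.23 Å too short. On the nitrogen side the saddle point shows an N8-H5 distance of 1.17 Å, to be set beside an N8-H5 distance of 1.02 Å at the product end of the path. The blind forecast of 1.38 Å for N8-H5 at the transition state came out 0.21 Å too long. The carbon skeleton comes next in the same structure, with a C2-C1 distance of 1.78 Å and a C2-C6 distance of 2.23 Å.

How far has each bond come? A word on terms: by bond order is meant the Wiberg bond order in the IAO basis, by charge the IAO charge, at B3LYP-D3(BJ)/def2-SVP. For the two bonds to hydrogen, C5-H5 has covered 67% of the way to its product bond order at the transition state, and N8-H5 has covered 64% of the way to its product bond order. For the two bonds at C2, C2-C1 has covered 45% of the way to its product bond order, and C2-C6 has covered 37% of the way to its product bond order. Over the whole set, the four forming and breaking bonds have made 53% of their change in bond order on average. As to where that puts the saddle point on the path, the blind forecast that the transition state would be central holds: the saddle point is central.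

What does it cost to get there? The convention for the energies: the level is ωB97M-V/def2-TZVP//B3LYP-D3(BJ)/def2-SVP in the gas phase and the energies are given in electronic energy, unless something else is named; a barrier is counted from the separated molecules. Split the climb between the two molecules and you find 70.6 kcal/mol of electronic energy to distort partner A into its transition-state shape at B3LYP-D3(BJ)/def2-SVP in the gas phase. The other molecule needs 7.7 kcal/mol of electronic energy to distort partner B into its transition-state shape at B3LYP-D3(BJ)/def2-SVP in the gas phase. Between them stands an electronic interaction energy of -24.4 kcal/mol between the two distorted partners at the transition state at B3LYP-D3(BJ)/def2-SVP in the gas phase. For the height itself, with the saddle point and the minima on both sides kept as optimised at B3LYP-D3(BJ)/def2-SVP, the barrier in electronic energy above the separated molecules in the gas phase comes to 54.0 kcal/mol at B3LYP-D3(BJ)/def2-SVP, 62.0 kcal/mol at M06-2X/def2-TZVP and 64.1 kcal/mol at ωB97M-V/def2-TZVP. Set against the last of these values, the blind forecast of 38.0 kcal/mol for the barrier in electronic energy above the separated molecules at ωB97M-V/def2-TZVP//B3LYP-D3(BJ)/def2-SVP in the gas phase came out 26.1 kcal/mol too low.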